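`CCOC(=O)[C:1]#[N+:4][S-:8].C[C:5](C)=[CH:9]CC#N`

The ester group sits on C1 of `CCOC(=O)[C:1]#[N+:4][S-:8]`, the carbon at one end of a three-atom chain: C1 is triply bonded to N4, which carries a formal positive charge, and N4 is singly bonded to the terminal sulfur S8, which carries a formal negative charge. This partner is a nitrile sulfide with an ethyl ester on its carbon end. The other partner, `C[C:5](C)=[CH:9]CC#N`, is an alkene with two different ends. C5 carries two methyl groups, and C9 carries one hydrogen and a methylene that leads on to the cyano group. The product as drawn is `CCOC(=O)[C:1]1=[N:4][S:8][C@@H:9](CC#N)[C:5]1(C)C`. It holds a five-membered ring of three carbons, one nitrogen and one sulfur, and no formal charges remain. The connections in that ring give the orientation of the addition: C1 is bonded to C5, the carbon with the two methyl groups, and S8 is bonded to C9, the carbon with the methylene side chain. Two bonds form, C1-C5 and S8-C9. C1-N4 drops to a double bond, which stands in the ring of the product, and C5-C9 drops to a single bond. The nitrogen-sulfur bond is single on both sides as drawn, and the ester group, the methyl groups and the cyano group keep their bonds. C5 ends with four carbon neighbours: C1, C9 and the two methyl carbons. C9 ends as a stereocentre, bonded to S8, C5, hydrogen and the methylene, and the product is drawn as one configuration of it. The remaining question is how high the barrier of this step is.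

Each number in a solvent rests on single points at the gas-phase geometries, in electronic energy at B3LYP-D3(BJ)/def2-SVP, and is set against the gas phase; the barrier is counted from the complex of the two partners; up to 0.5 kcal/mol counts as about the same. The calculation finds a barrier of 14.2 kcal/mol in the gas phase for this step. In the conductor-like model acetonitrile lowers the barrier by 0.1 kcal/mol and toluene lowers it by 0.1 kcal/mol: both count as about the same as in the gas phase. The ester group on C1 and the methylene on C9 stand outside the ring of the product. In SMD acetonitrile raises the barrier by 0.3 kcal/mol and toluene raises it by 0.6 kcal/mol: the first counts as about the same as in the gas phase. For toluene SMD leaves the barrier 0.7 kcal/mol above the conductor-like model's, the larger of the two gaps between the models. The charges are IAO charges. The labelled atoms are, as drawn, C1, N4 and S8 of the nitrile sulfide and C5 and C9 of the alkene; C1-C5 and S8-C9 form, C1-N4 drops to a double bond, and C5-C9 drops to a single bond. Signs aside, the labelled atoms bear about as much charge at the transition state as at the reactant end of the path. Take 100 steps computed alike whose labelled atoms bear about as much charge, signs aside, at the transition state: acetonitrile in the conductor-like model lowers the barrier in 46 of them, leaves it about the same in 36 and raises it in 18; this step is among the 36 with about the same barrier; in SMD acetonitrile leaves this step's barrier about the same.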